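`C[C@@H:3]([CH3:2])[Se@@:7](c1ccc(F)cc1)=[O:8]`

Se7, the selenium of `CC(C)[Se@](=O)c1ccc(F)cc1`, carries three groups as drawn: O8 on a double bond, a para-fluorophenyl ring, and C3. C3 holds one hydrogen, a methyl group, and C2, a second methyl carbon that bears H2 among its three hydrogens. The whole step, with labels, is `C[C@@H:3]([CH3:2])[Se@@:7](c1ccc(F)cc1)=[O:8]>>C[CH:3]=[CH2:2].Fc1ccc([Se:7][OH:8])cc1`.

The step drawn here, read from left to right, is a selenoxide syn elimination.

Which bonds change between the named atoms? H2 passes from C2 to O8: H2-C2 breaks and H2-O8 forms. C3-Se7 breaks as well, and C2-C3 rises to a double bond.

What stands on the right of the arrow? One product is propene, `[CH2:2]=[CH:3]C`, with C3 carrying the methyl group and C2 as its methylene end. The other is `[OH:8][Se:7]c1ccc(F)cc1`, in which Se7 holds the para-fluorophenyl ring and a single bond to O8, and O8 bears the former H2.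

Each barrier stands above the reactant at its lowest located minimum; every barrier here is an electronic energy at B3LYP-D3(BJ)/def2-SVP; the structures are the gas-phase ones throughout, and a solvent model is laid on them in single-point calculations.

This step's barrier is 17.9 kcal/mol in the gas phase and 19.1 kcal/mol in a conductor-like polarizable continuum model of toluene; the shift with the change of medium is +1.2 kcal/mol.

Taking the 134 counted steps of the class together, this change of medium moves the barrier by +1.1 kcal/mol in the median; +0.4 kcal/mol to +1.5 kcal/mol covers eight of ten steps; this step is one of the counted; it lies within that span.

With a further step of the class in view, the class's rule gives that step's barrier in the conductor-like model of toluene as the one in the gas phase plus 1.1 kcal/mol, in most cases within 0.7 kcal/mol, the farthest that the span runs from its median; that margin is on the change of medium alone; more than half of the median shift is margin here (0.7 kcal/mol of 1.1 kcal/mol): the direction carries to a further step, the size much less so.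

For the step at hand, 17.9 kcal/mol plus 1.1 kcal/mol gives 19.0 kcal/mol, while the conductor-like model of toluene gives 19.1 kcal/mol, and that leaves 0.1 kcal/mol, inside the margin; without the 1.1 kcal/mol of the rule the gap is 1.2 kcal/mol.

How often such an estimate holds was counted on some computed cases of the class; for further cases it may hold less often.

With the geometries unchanged, a better level, ωB97M-V/def2-TZVP, gives this step a gas-phase barrier of 25.8 kcal/mol.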